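`Nc1[cH:5][cH:8][cH:1][nH:9]1`

Both members are amino-substituted five-membered rings holding the ring nitrogen N9, and both undergo the same change, written for the hydrogen member as `Nc1[cH:5][cH:8][cH:1][nH:9]1>>NC1=[C-:5][CH2:8][CH+:1][NH:9]1`. H5 sits on C5 in the reactant. The C5-H5 bond breaks and the C8-H5 bond forms, and the three atoms make up a three-membered ring at the transition state. As drawn, the product carries a formal negative charge on C5 and a formal positive charge on C1, the neighbour of N9.

What is changed? C8 bears a hydrogen in `Nc1[cH:5][cH:8][cH:1][nH:9]1` and a methyl group in `C[c:8]1[cH:1][nH:9]c(N)[cH:5]1`. The group stands on the atom that receives H5, next to C5 on one side and C1 on the other.

What would one expect from the structures alone? The forecaster reasoned that a methyl group on the receiving carbon would leave the bridging hydrogen with a costlier geometry to reach. It reasoned further that the methyl group would push electron density toward the neighbouring C5, where negative charge should be building up. The forecaster judged that the positive end at C1 would be looked after by N9 alike in both members. The hydrogen member was therefore expected to cross with the lesser effort.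

How high are the two barriers? Throughout, energies are given in electronic energy at ωB97M-V/def2-TZVP//B3LYP-D3(BJ)/def2-SVP in the gas phase, unless something else is named, and a barrier is counted from the minimum at the reactant end of the path. At this level of theory the barrier of the methyl member and that of the hydrogen member lie 0.5 kcal/mol apart, which counts as about the same. On the ranking, the forecast that the hydrogen member would have the lower barrier does not hold: the barrier for the hydrogen member, 80.6 kcal/mol, and that for the methyl member, 80.1 kcal/mol, are about the same. On the size of the difference, the forecast of 2.0 kcal/mol for the gap by which the hydrogen member would lie below the other came out 2.5 kcal/mol too large.

Where on the path do the two transition states stand? For what comes next, by bond order is meant the Wiberg bond order in the IAO basis, by charge the IAO charge, at B3LYP-D3(BJ)/def2-SVP. The calculation finds that the transition state is late in both members. For the two bonds to H5, at the transition state of the methyl member, C5-H5 and C8-H5 are about equally far along. Across the pair, the two members are about the same in the mean share of their change in bond order that the two forming and breaking bonds have made, the charge on H5, the charge on C5 and the synchronicity, all at the transition state.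

What differs at the atom that carries the group? At C8 this level gives a distinction: the charge on C8 at the transition state of the hydrogen member, -0.25 e, is more negative than that at the transition state of the methyl member, -0.09 e.

Where does the step end? By the calculation, the reaction energy in electronic energy between the minima at the two ends of the path at ωB97M-V/def2-TZVP//B3LYP-D3(BJ)/def2-SVP in the gas phase for the hydrogen member, 73.8 kcal/mol, is lower than that for the methyl member, 75.1 kcal/mol.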